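The question is which bonds change in this step, between which atoms, and where the step stands in its class. In `CC(C)(Cl)[C:4]#[CH:8].C[S:6][OH:5]>>CC(C)(Cl)/[CH:4]=[CH:8]/[S@:6](C)=[O:5]`, C4 of the alkyne carries a carbon bearing chlorine and two methyl groups, C8 carries one hydrogen, and S6 of the acid carries a methyl group. As drawn, from left to right, this step is a syn addition of a sulfenic acid to an alkyne over five centres, giving the vinyl sulfoxide. The left side holds two molecules, the alkyne and the sulfenic acid, whose S6 is bonded to O5 and whose O5 holds H5. The right side holds one molecule, the vinyl sulfoxide. On the product side C4-H5 and C8-S6 are new bonds, and the O5-H5 bond is gone: H5 passes from O5 to C4. C4-C8 drops to a double bond. In the product, S6 holds C8, its methyl group and a doubly bonded O5, and it is drawn as a stereocentre. Across C4-C8, the chlorine-bearing carbon and S6 are drawn trans. The two levels differ in how the energy is computed, not in the structures: the geometries are those of B3LYP-D3(BJ)/def2-SVP; reaction energies are differences between the separate, relaxed molecules of the two sides; all energies are electronic energies in the gas phase. For this step the calculation gives a reaction energy of -28.5 kcal/mol at B3LYP-D3(BJ)/def2-SVP and of -34.7 kcal/mol at B3LYP-D3(BJ)/def2-TZVP: a shift of -6.2 kcal/mol. Among the 339 steps counted for this class, shifts run from -6.6 kcal/mol to -4.5 kcal/mol in eight cases of ten, with a median of -6.0 kcal/mol; this step, one of those counted, lies inside that span. For a further step of this class, the class's rule gives that step's reaction energy at B3LYP-D3(BJ)/def2-TZVP as the one at B3LYP-D3(BJ)/def2-SVP less 6.0 kcal/mol, usually to within 1.5 kcal/mol (how far that span reaches from its median); the margin tells how well the one level can stand in for the other in this class, not how accurate either is. Worked on this step, -28.5 kcal/mol less 6.0 kcal/mol makes -34.5 kcal/mol; the calculation at B3LYP-D3(BJ)/def2-TZVP has -34.7 kcal/mol, a gap of 0.2 kcal/mol, inside the margin; the rule aside, 6.2 kcal/mol separates the value at B3LYP-D3(BJ)/def2-SVP from the value at B3LYP-D3(BJ)/def2-TZVP.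

How often such an estimate holds was counted on some computed cases of the class; for further cases it may hold less often.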